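`CCOC(=O)[C@H:1]([CH:7]=[CH2:9])[O:5][C:4](OC)=[CH2:6]`

Start with the bonds, class. C6-C9 forms, and O5-C1 breaks. Around these two changes the drawn double bonds move over: C4-O5 rises to a double bond, C1-C7 rises to a double bond, C6-C4 drops to a single bond, and C7-C9 drops to a single bond. You can read all of this off the labelled reaction, `CCOC(=O)[C@H:1]([CH:7]=[CH2:9])[O:5][C:4](OC)=[CH2:6]>>CCOC(=O)/[CH:1]=[CH:7]\[CH2:9][CH2:6][C:4](OC)=[O:5]`.

Where do these atoms sit in the starting material `[CH2:9]=[CH:7][C@H:1]([O:5][C:4](=[CH2:6])OC)C(=O)OCC`? C1 carries the ethyl ester group, the vinyl group C7 and C9, and the oxygen O5. O5 is joined to C4, which bears a methoxy group and the methylene end C6. In `CCOC(=O)/[CH:1]=[CH:7]\[CH2:9][CH2:6][C:4](=[O:5])OC` the atom C4 has become the carbon of a methyl ester. At the saddle point the reacting atoms form a ring of six atoms, in a boat shape, with the carbonyl group of the ethyl ester s-cis to the forming C1-C7 double bond.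

How high is the barrier of this step? And how does the number differ when other levels are applied to the same optimised structures? You need a convention for that: the level is B3LYP-D3(BJ)/def2-SVP in the gas phase and the energies are given in electronic energy, unless something else is named; a barrier is counted from the reactant at its lowest located minimum.

Take the geometry's own level to begin with, where the climb comes out as a barrier in electronic energy above the reactant at its lowest located minimum at B3LYP-D3(BJ)/def2-SVP in the gas phase that comes to 19.5 kcal/mol. What does the dispersion term do here? The answer is that at B3LYP-D3(BJ)/def2-SVP, in electronic energy, the D3(BJ) dispersion term lowers the barrier, counted from the reactant at its lowest located minimum, by 2.3 kcal/mol. Leave that term out, and you get a barrier in electronic energy above the reactant at its lowest located minimum at B3LYP/def2-SVP//B3LYP-D3(BJ)/def2-SVP in the gas phase that comes to 21.8 kcal/mol. Keep it and exchange the basis set, and the single points yield a barrier in electronic energy above the reactant at its lowest located minimum at B3LYP-D3(BJ)/6-31G(d)//B3LYP-D3(BJ)/def2-SVP in the gas phase that comes to 17.4 kcal/mol. Next in line is a barrier in electronic energy above the reactant at its lowest located minimum at PBE0-D3(BJ)/def2-SVP//B3LYP-D3(BJ)/def2-SVP in the gas phase that comes to 23.0 kcal/mol. Then comes a barrier in electronic energy above the reactant at its lowest located minimum at M06-2X/def2-TZVP//B3LYP-D3(BJ)/def2-SVP in the gas phase that comes to 27.5 kcal/mol. The series closes with a barrier in electronic energy above the reactant at its lowest located minimum at ωB97X-D/def2-TZVP//B3LYP-D3(BJ)/def2-SVP in the gas phase that comes to 25.4 kcal/mol.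

What about the energy of the whole step? The calculation finds a -41.0 kcal/mol reaction energy in electronic energy between the separate, relaxed molecules of the two sides at B3LYP-D3(BJ)/def2-SVP in the gas phase. For the other end of the series, note a -42.4 kcal/mol reaction energy in electronic energy between the separate, relaxed molecules of the two sides at ωB97X-D/def2-TZVP//B3LYP-D3(BJ)/def2-SVP in the gas phase.

Now the shifts against the geometry's own level, in the same order. To begin, in electronic energy in the gas phase, the change from B3LYP-D3(BJ)/def2-SVP to B3LYP-D3(BJ)/6-31G(d)//B3LYP-D3(BJ)/def2-SVP lowers the barrier, counted from the reactant at its lowest located minimum, by 2.1 kcal/mol. Next, in electronic energy in the gas phase, the change from B3LYP-D3(BJ)/def2-SVP to PBE0-D3(BJ)/def2-SVP//B3LYP-D3(BJ)/def2-SVP raises the barrier, counted from the reactant at its lowest located minimum, by 3.5 kcal/mol. Then, in electronic energy in the gas phase, the change from B3LYP-D3(BJ)/def2-SVP to M06-2X/def2-TZVP//B3LYP-D3(BJ)/def2-SVP raises the barrier, counted from the reactant at its lowest located minimum, by 8.0 kcal/mol. And finally, in electronic energy in the gas phase, the change from B3LYP-D3(BJ)/def2-SVP to ωB97X-D/def2-TZVP//B3LYP-D3(BJ)/def2-SVP raises the barrier, counted from the reactant at its lowest located minimum, by 5.9 kcal/mol.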